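A: Take `N#CC[C:6]1=[C:1](C(F)(F)F)[C@@H:7]2CC[C@H:4]1[C:5]2=[O:9]>>N#CC[C:6]1=[CH:4]CC[CH:7]=[C:1]1C(F)(F)F.[C-:5]#[O+:9]` and read the bonds off it. C7-C5 and C4-C5 break. C7-C1 rises to a double bond, C6-C4 rises to a double bond, and C1-C6 drops to a single bond.

B: Does any bond appear between atoms that start apart?

A: None does. Every other change on that list is a change of order between neighbours.

B: And the carbonyl group? C5-O9 is drawn double on the left.

A: On the right it is drawn triple, in carbon monoxide, with a formal minus on C5 and a formal plus on O9. Both ring bonds of C5 are gone by then, and O9 is its one partner.

B: What is the skeleton on the left?

A: A bicyclic ketone. C7 and C4 are the bridgeheads, each bearing one hydrogen. Three bridges join them: the carbonyl carbon C5 alone, a pair of methylene carbons, and the alkene pair C1 and C6.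

B: Where are the substituents?

A: C1 carries the trifluoromethyl group and is bonded to C7. C6 carries the cyanomethyl group and is bonded to C4. Neither C1 nor C6 is bonded to C5.

B: What remains once the one-carbon bridge has left?

A: The organic product is a six-membered carbon ring. Around it run C6, C1, C7, the two methylene carbons and C4. Its double bonds are C6-C4 and C7-C1, linked through C1-C6, so the ring is a cyclohexadiene. The trifluoromethyl group stays on C1, the cyanomethyl group stays on C6, and C4 and C7 each keep their hydrogen.

B: So one carbonyl bridge departs and a diene stays. How high is the step?

A: Energies are electronic, at B3LYP-D3(BJ)/def2-SVP; the barrier is counted from the minimum at the reactant end of the path; each number in a solvent rests on single points at the gas-phase geometries and is set against the gas phase; 0.5 kcal/mol or less counts as about the same. The calculation finds a barrier of 33.2 kcal/mol in the gas phase.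

B: For acetonitrile, the conductor-like model raises the barrier by 2.7 kcal/mol; SMD raises it by 3.8 kcal/mol.

A: For toluene, the conductor-like model raises the barrier by 1.4 kcal/mol; SMD raises it by 2.3 kcal/mol.

B: Acetonitrile leaves the barrier 1.3 kcal/mol above where toluene leaves it, both in the conductor-like model.

A: By charge is meant the IAO charge. The labelled atoms are the ring carbons C1, C4, C6 and C7, the carbonyl carbon C5 and its oxygen O9; at them C7-C5 and C4-C5 break, C7-C1 and C6-C4 each rise to a double bond, C1-C6 drops to a single bond, and C5-O9 goes from drawn double to drawn triple.

B: At the transition state the labelled atoms bear 0.42 e less charge, signs aside, than at the reactant end of the path. Of every 100 steps computed alike whose labelled atoms bear over 0.10 e less charge, signs aside, at the transition state, acetonitrile in the conductor-like model lowers the barrier in 31, leaves it about the same in 36 and raises it in 33: this step is one of the 33 with the higher barrier; in SMD acetonitrile raises this step's barrier.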